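`C[C:2]1(C)[C:9](=O)[O:7][C@@H:5]1c1ccncc1>>C[C:2](C)=[CH:5]c1ccncc1.O=[C:9]=[O:7]`

`C[C:2]1(C)[C:9](=O)[O:7][C@H:5]1C1CCC1>>C[C:2](C)=[CH:5]C1CCC1.O=[C:9]=[O:7]`

The two reactions shown share their class: either one, taken from left to right as drawn, is a loss of carbon dioxide from a beta-lactone ([2+2] cycloreversion to an alkene).

The single change between the two structures is the group on C5: a pyridine ring bonded through the carbon opposite its nitrogen in the 4-pyridyl member, and an all-carbon four-membered ring bonded through one of its carbons in the cyclobutyl member. The left-hand side of each reaction holds one molecule, a beta-lactone, whose lactone ring is four-membered. Its ring atoms are C2, which carries two methyl groups, the carbonyl carbon C9, the ring oxygen O7, and C5, which carries one hydrogen and the varied group. The right-hand side holds two molecules: carbon dioxide, built from C9, O7 and the carbonyl oxygen, and an alkene with its double bond between C2 and C5. In both members, C2-C9 breaks and C5-O7 breaks. C2-C5, drawn single on the left, rises to a double bond, and O7-C9, drawn single on the left, rises to a double bond. The varied group is bonded directly to C5 on both sides, so it stands on an atom whose bonds change: a lactone ring atom on the left, an alkene carbon on the right.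

For both members the reaction energy is taken between the separate, relaxed molecules of the two sides, right-hand side less left-hand side; only the level changes; the reaction energies stay electronic and in the gas phase; reactants and products keep the structures optimised at B3LYP-D3(BJ)/def2-SVP, at whichever level their energy is computed; a difference of 1.0 kcal/mol or less is too close to call; above that, the lower reaction energy is the more negative or less positive one.

At M06-2X/def2-TZVP, -11.6 kcal/mol is computed as the reaction energy of the 4-pyridyl member, -8.7 kcal/mol as that of the cyclobutyl member, so that the 4-pyridyl member lies 2.9 kcal/mol lower.

Taken at ωB97M-V/def2-TZVP, the reaction energy is -9.4 kcal/mol in the 4-pyridyl member's case and -6.9 kcal/mol in the cyclobutyl member's, so that the 4-pyridyl member lies 2.5 kcal/mol lower.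

Subtracting the 4-pyridyl member's reaction energy from the cyclobutyl member's gives the energy of a formal exchange: the cyclobutyl member's reaction forwards, the 4-pyridyl member's backwards.

As the level changes, the 4-pyridyl member's reaction energy shifts by +2.2 kcal/mol, the cyclobutyl member's by +1.8 kcal/mol; the difference was +2.9 kcal/mol and becomes +2.5 kcal/mol: a change of 0.4 kcal/mol.

In this class, where 196 pairs of 106 reactions are counted, a reaction energy shifts by 1.7 kcal/mol in the median, a difference by 0.3 kcal/mol (sizes only); eight in ten differences change by 0.5 kcal/mol at most; ranking is possible at M06-2X/def2-TZVP for 140 pairs: at ωB97M-V/def2-TZVP the ranking comes out the same in 137, opposite in none, too close to call in 3; that count includes this pair.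

If a further pair from the class is to be judged, carry the difference at M06-2X/def2-TZVP over unchanged; eight times out of ten the difference at ωB97M-V/def2-TZVP lies within 0.5 kcal/mol of that; the ranking is kept in 137 of 140 ranked pairs; one reaction energy alone shifts by 1.7 kcal/mol in the median, at least double the 0.3 kcal/mol of a difference; what is measured is the change of level, not the error of either level.

The rule, applied to this pair, misses by 0.4 kcal/mol, within the 0.5 kcal/mol allowed; and the 4-pyridyl member keeps the lower reaction energy from M06-2X/def2-TZVP to ωB97M-V/def2-TZVP.

How often such an estimate holds was counted on some computed cases of the class; for further cases it may hold less often.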